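The bonds to be made and broken are read off `CC[C@@H]1[C@@H]([N+](=O)[O-])[C@@H:8]2[CH:1]=[CH:3][C@H:5]1[N:9]=[N:7]2>>CC[C@@H]1[C@@H]([N+](=O)[O-])[CH:8]=[CH:1][CH:3]=[CH:5]1.[N:9]#[N:7]`: C5-N9 and N7-C8 break, and no pair of atoms that stand apart in the reactant is joined in the products. As drawn, from left to right, this step is a retro-Diels-Alder loss of dinitrogen from the bicyclic adduct of an azine and an alkene. The reactant `CC[C@@H]1[C@@H]([N+](=O)[O-])[C@@H:8]2[CH:1]=[CH:3][C@H:5]1[N:9]=[N:7]2` is a bicycle with C5 and C8 as its bridgeheads, each bearing one hydrogen. Three bridges of two atoms span them. In one, N9 and N7 are joined by a double bond, with N9 on C5 and N7 on C8. In the second, C1 and C3 are joined by a double bond, with C1 on C8 and C3 on C5. The third is a pair of saturated carbons: the one bonded to C8 bears the nitro group, and the one bonded to C5 bears the ethyl group. N9 and N7 leave as dinitrogen `N#N`, their bond now triple. In the six-membered carbon ring of `CC[C@H]1[CH:5]=[CH:3][CH:1]=[CH:8][C@@H]1[N+](=O)[O-]`, C8-C1 and C5-C3 each rise to a double bond and C1-C3 drops to a single bond, while C8 and C5 now bear no nitrogen. Counted from the reactant at its lowest located minimum: electronic energies, gas phase, geometries from B3LYP-D3(BJ)/def2-SVP throughout. From B3LYP/def2-SVP to B3LYP-D3(BJ)/def2-SVP this step's barrier goes from 5.8 kcal/mol to 6.0 kcal/mol: by +0.2 kcal/mol. Eight of ten of the 376 steps of its class computed alike show a move between +0.1 kcal/mol and +0.6 kcal/mol, with a median of +0.3 kcal/mol: this step lies inside that span. The class's median move is small, +0.3 kcal/mol, so it is the allowance that counts; take the barrier at B3LYP/def2-SVP of a next step computed alike and add the median of its class; the barrier at B3LYP-D3(BJ)/def2-SVP should lie within 0.3 kcal/mol of that: of the steps counted, eight of ten or more bear that out. Taken as it is, this step's barrier at B3LYP/def2-SVP misses the one at B3LYP-D3(BJ)/def2-SVP by 0.2 kcal/mol; the sum with the median, 6.1 kcal/mol, is 0.1 kcal/mol off, within the allowance. None of the 376 steps counted is this step.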